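`COC[C@@H:3]([CH:6]=[CH2:5])[O:9][C:1](N(C)C)=[CH2:7]`

Bonds to keep straight: C7-C5 forms and O9-C3 breaks. That is the whole skeleton change. Around them, as drawn, C1-O9 rises to a double bond, C3-C6 rises to a double bond, C7-C1 drops to a single bond and C6-C5 drops to a single bond.

The labelled starting material is `COC[C@@H:3]([CH:6]=[CH2:5])[O:9][C:1](N(C)C)=[CH2:7]`. O9 links C3 to C1. C3 carries the vinyl group C6, C5 and a methoxymethyl arm. C1 carries the dimethylamino group and the methylene end C7. The product is `COC/[CH:3]=[CH:6]/[CH2:5][CH2:7][C:1](N(C)C)=[O:9]`, an open chain with an amide carbonyl at C1 and the alkene between C3 and C6. At the saddle point the reacting atoms C1, C7, C5, C6, C3 and O9 form a ring of six atoms, and its shape is a boat.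

Note to self on how the numbers were made: the saddle point and the minima on both sides were optimised at B3LYP-D3(BJ)/def2-SVP in the gas phase. Every other level is a single point on those geometries.

Questions I want answered for this one saddle point. What does each of the other levels do to the barrier, set against the geometry's own level? How high is the barrier at each? What does the reaction energy come to at each?

Convention before any energy: energies are given in electronic energy at B3LYP-D3(BJ)/def2-SVP in the gas phase, unless something else is named, and a barrier is counted from the reactant at its lowest located minimum.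

Shifts, same functional name to begin with. Taking away the dispersion term in the name: set against B3LYP-D3(BJ)/def2-SVP, B3LYP/def2-SVP//B3LYP-D3(BJ)/def2-SVP raises the barrier, counted from the reactant at its lowest located minimum, by 1.9 kcal/mol, both in electronic energy in the gas phase. Keeping the name and going to the other basis set: set against B3LYP-D3(BJ)/def2-SVP, B3LYP-D3(BJ)/def2-TZVP//B3LYP-D3(BJ)/def2-SVP lowers the barrier, counted from the reactant at its lowest located minimum, by 2.0 kcal/mol, both in electronic energy in the gas phase. Next name: set against B3LYP-D3(BJ)/def2-SVP, M06-2X/def2-TZVP//B3LYP-D3(BJ)/def2-SVP raises the barrier, counted from the reactant at its lowest located minimum, by 6.0 kcal/mol, both in electronic energy in the gas phase. Then: set against B3LYP-D3(BJ)/def2-SVP, PBE0-D3(BJ)/def2-SVP//B3LYP-D3(BJ)/def2-SVP raises the barrier, counted from the reactant at its lowest located minimum, by 2.7 kcal/mol, both in electronic energy in the gas phase. And the remaining one: set against B3LYP-D3(BJ)/def2-SVP, ωB97X-D/def2-SVP//B3LYP-D3(BJ)/def2-SVP raises the barrier, counted from the reactant at its lowest located minimum, by 6.5 kcal/mol, both in electronic energy in the gas phase.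

Now the barriers themselves, in that order of levels: the barrier in electronic energy above the reactant at its lowest located minimum in the gas phase, always with the saddle point and the minima on both sides as optimised at B3LYP-D3(BJ)/def2-SVP, comes to 22.7 kcal/mol at B3LYP-D3(BJ)/def2-SVP, 24.6 kcal/mol at B3LYP/def2-SVP, 20.8 kcal/mol at B3LYP-D3(BJ)/def2-TZVP, 28.7 kcal/mol at M06-2X/def2-TZVP, 25.5 kcal/mol at PBE0-D3(BJ)/def2-SVP and 29.3 kcal/mol at ωB97X-D/def2-SVP.

Reaction energies, same order. The geometry's own level has a reaction energy in electronic energy between the separate, relaxed molecules of the two sides at B3LYP-D3(BJ)/def2-SVP in the gas phase that comes to -31.4 kcal/mol. Next in my list stands a reaction energy in electronic energy between the separate, relaxed molecules of the two sides at B3LYP/def2-SVP//B3LYP-D3(BJ)/def2-SVP in the gas phase that comes to -35.1 kcal/mol. With the other basis set the calculation finds a reaction energy in electronic energy between the separate, relaxed molecules of the two sides at B3LYP-D3(BJ)/def2-TZVP//B3LYP-D3(BJ)/def2-SVP in the gas phase that comes to -32.3 kcal/mol. After that comes a reaction energy in electronic energy between the separate, relaxed molecules of the two sides at M06-2X/def2-TZVP//B3LYP-D3(BJ)/def2-SVP in the gas phase that comes to -30.4 kcal/mol. The next single points yield a reaction energy in electronic energy between the separate, relaxed molecules of the two sides at PBE0-D3(BJ)/def2-SVP//B3LYP-D3(BJ)/def2-SVP in the gas phase that comes to -33.7 kcal/mol. The list closes with a reaction energy in electronic energy between the separate, relaxed molecules of the two sides at ωB97X-D/def2-SVP//B3LYP-D3(BJ)/def2-SVP in the gas phase that comes to -33.3 kcal/mol.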